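`CC(=O)[C@H:8]([O:2][C:5](C)=[O:6])[CH2:1]C(C)C>>C[C:5]([OH:6])=[O:2].CC(=O)/[CH:8]=[CH:1]\C(C)C`

`CC(=O)[C@H:8]([O:2][C:5](C)=[O:6])[CH2:1]C(F)(F)F>>C[C:5]([OH:6])=[O:2].CC(=O)/[CH:8]=[CH:1]\C(F)(F)F`

Taken from left to right as drawn, each of the two reactions is an ester pyrolysis (syn elimination of an acid from a carboxylic or carbonic ester).

The isopropyl member and the trifluoromethyl member have the same reacting atoms and the same acid on the right-hand side. On the left-hand side of each stands one molecule, a methyl ketone. Its carbon C8, next to the ketone carbonyl, carries an acetate through O2, and the acetate carbon C5 bears O2 and the doubly bonded O6. C8 is bonded to the methylene carbon C1, and H1 is one of the two hydrogens on C1. On the right-hand side stand two molecules: acetic acid and an unsaturated ketone. Acetic acid holds the new H1-O6 bond. H1-C1 is lost, and C8-O2 is lost. C1-C8 rises to a double bond in the unsaturated ketone. In the acid, O2-C5 rises to a double bond and C5-O6 drops to a single bond. The one group that is changed is an isopropyl group in the isopropyl member and a trifluoromethyl group in the trifluoromethyl member. On the left-hand side it is bonded directly to C1, an atom whose bonds change. On the right-hand side it stands on C1 again, at one end of the new double bond; acetic acid carries neither group.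

Neither the kind of energy nor the medium changes: each number is an electronic reaction energy in the gas phase; at neither level is a structure relaxed again: reactants and products stand as optimised at B3LYP-D3(BJ)/def2-SVP; a difference of 1.0 kcal/mol or less is too close to call; above that, the lower reaction energy is the more negative or less positive one; for both members the reaction energy is taken between the separate, relaxed molecules of the two sides, right-hand side less left-hand side.

The isopropyl member's reaction energy at B3LYP/def2-SVP amounts to 12.6 kcal/mol, the trifluoromethyl member's to 23.0 kcal/mol; the difference comes to 10.4 kcal/mol, and the lower value belongs to the isopropyl member.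

At B3LYP-D3(BJ)/def2-SVP the isopropyl member shows a reaction energy of 18.2 kcal/mol, the trifluoromethyl member one of 28.2 kcal/mol; the isopropyl member's reaction energy is the lower of the two, by 10.0 kcal/mol.

Run the trifluoromethyl member's reaction forwards and the isopropyl member's backwards, on paper: the energy of that exchange is the trifluoromethyl member's reaction energy less the isopropyl member's.

Putting B3LYP-D3(BJ)/def2-SVP in place of B3LYP/def2-SVP shifts the isopropyl member's reaction energy by +5.6 kcal/mol and the trifluoromethyl member's by +5.2 kcal/mol; that takes the difference from +10.4 kcal/mol to +10.0 kcal/mol: a change of 0.4 kcal/mol.

For 204 counted pairs from 220 reactions of the class, the median sizes are 4.7 kcal/mol for the shift of a reaction energy and 0.4 kcal/mol for the change of a difference; in eight pairs out of ten the change stays at 1.3 kcal/mol or less; of 129 pairs with a lower member at B3LYP/def2-SVP, that member is still the lower at B3LYP-D3(BJ)/def2-SVP in 117, the other one in none, and the call is too close in 12; the pairs counted for the class include this pair.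

If a further pair from the class is to be judged, carry the difference at B3LYP/def2-SVP over unchanged; eight times out of ten the difference at B3LYP-D3(BJ)/def2-SVP lies within 1.3 kcal/mol of that; of the 129 ranked pairs the ranking survives in 117; a difference changes by 0.4 kcal/mol in the median, a reaction energy on its own shifts by 4.7 kcal/mol: at least twice as much; the counts compare one setting with the other and give no verdict on either level.

In this pair the difference changes by 0.4 kcal/mol, within the rule's 1.3 kcal/mol; and the isopropyl member keeps the lower reaction energy from B3LYP/def2-SVP to B3LYP-D3(BJ)/def2-SVP.

How often such an estimate holds was counted on some computed cases of the class; for further cases it may hold less often.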